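In the reaction `O[CH:8]CCCCCC#CC#CC#CCCC.[CH:4](=[CH2:7])C(OC)=O>>C(C#CC#CCCC)#CCCCCC[C@H:8](O)[CH2:7][CH:4]C(=O)OC`, the reacting atom C8 of the substrate carries a hydroxyl group and one hydrogen, and it is bonded to a methylene group of a long chain; the three carbon-carbon triple bonds of that chain stand several atoms away from C8. In the methyl acrylate, C7 is the terminal methylene carbon of the alkene, and its neighbour C4 bears one hydrogen and the ester group. What happens here is an attack of a carbon radical on an alkene that carries an acceptor group. One bond forms as drawn, C8-C7, and C8 becomes a stereocentre in the product. C7-C4 becomes single. The unpaired electron, drawn on C8 in the substrate, is drawn on C4 in the product, next to the ester group.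

Two questions stand open at the saddle point. How far apart are C8 and C7 there? And how much of the change at C7-C4 is visible in that structure? For the forming bond the computation returns C8-C7 measuring 2.34 Å in the transition structure, beside C7-C4 at 1.35 Å in the transition structure. As a reference for the alkene bond there is C7-C4 measuring 1.32 Å at the reactant end of the path. Two lengths complete the comparison: C8-C7 measuring 1.54 Å at the product end of the path and C7-C4 measuring 1.48 Å at the product end of the path.

What remains is the energy: how large is the barrier, and where does the step finish? Energies now enter: numbers mean gas-phase free energy (298 K and 1 atm, low modes treated after Grimme), counted from the complex of the two partners. Behind energies and structures stands OrbMol v2, a neural network potential. The calculation yields a barrier of 5.0 kcal/mol. For the whole step there is a -20.5 kcal/mol reaction energy between the minima at either end. The start is one located arrangement of the partners, in one conformer, which need not be the lowest. The potential mimics ωB97M-V with def2-TZVPD.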